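The nitro member is drawn as `O=[N+]([O-])/[CH:8]=[CH:6]/[CH:7]=[CH2:5].C[C:9](C=O)=[CH2:3]>>C[C@@:9]1(C=O)[C@H:8]([N+](=O)[O-])[CH:6]=[CH:7][CH2:5][CH2:3]1`. In the diene `O=[N+]([O-])/[CH:8]=[CH:6]/[CH:7]=[CH2:5]` the nitro group sits on C8, and the chain runs from there through C6 and C7 to C5, a methylene carbon. The two inner carbons, C6 and C7, each carry one hydrogen. In the partner `C[C:9](C=O)=[CH2:3]`, C3 is a methylene carbon as well, while C9 holds a methyl group and a formyl group. Two bonds form, C5-C3 and C8-C9, and the reacting atoms make up a ring of six atoms. C7-C6 rises to a double bond, while C5-C7, C6-C8 and C3-C9 each drop to a single bond. The product `C[C@:9]1(C=O)[CH2:3][CH2:5][CH:7]=[CH:6][C@H:8]1[N+](=O)[O-]` has one ring of six carbons, with C8 and C9 as neighbours in that ring. C9 bears no hydrogen there, and C8 keeps one hydrogen beside its group.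

The partner and this pattern of bonds are common to all five members, and the group on C8 is what differs. The diene is `[CH2:5]=[CH:7]/[CH:6]=[CH:8]/C` in the methyl member, `[CH2:5]=[CH:7]/[CH:6]=[CH:8]/OC` in the methoxy member, `[CH2:5]=[CH:7]/[CH:6]=[CH:8]/SC` in the methylthio member and `[CH2:5]=[CH:7]/[CH:6]=[CH:8]/C(F)(F)F` in the trifluoromethyl member. Sorted by the atom bonded to C8, the members fall into three groups. In the nitro member that atom is a nitrogen with a formal positive charge, joined to two oxygens, one of which bears a formal negative charge. In the methyl and trifluoromethyl members it is a carbon, with three hydrogens in the first case and three fluorines in the second. In the methoxy and methylthio members it is an oxygen or a sulfur, with a methyl group beyond it. In every case the group sits directly on a reacting atom, and that atom bonds to C9, the carbon with the methyl and formyl groups. C5-C3 forms between C5 of the diene and C3 of the partner, with no varied group on either of its carbons.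

The forecaster judged the partner to be electron-poor and expected the barrier to depend on how well the group on C8 would raise the highest occupied orbital of the diene. The forecaster expected that the methoxy group would give the lowest barrier, since its oxygen lone pair should push density towards C8. It reasoned that the methylthio group would come second, since its conjugation should be weaker than that of oxygen. The methyl group should be a weak donor with a small benefit, and that should put it third. The trifluoromethyl group was thought to withdraw density and to lower the reactivity of the diene, which would place it fourth. The nitro group should deactivate the diene most as the strongest acceptor, and that would give it the highest barrier.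

Here the level is ωB97M-V/def2-TZVP//B3LYP-D3(BJ)/def2-SVP in the gas phase, energies are told in electronic energy and a barrier is measured from the separated molecules, save where something else is named. Now the barriers of the five members. The blind forecast that the barriers would rise in the order the methoxy member, the methylthio member, the methyl member, the trifluoromethyl member and the nitro member does not hold: in rising order of the barrier in electronic energy above the separated molecules at ωB97M-V/def2-TZVP//B3LYP-D3(BJ)/def2-SVP in the gas phase: the methylthio member, 15.4 kcal/mol; the methoxy member, 17.6 kcal/mol, and the nitro member, 17.7 kcal/mol, about the same; the methyl member, 19.1 kcal/mol, and the trifluoromethyl member, 19.5 kcal/mol, about the same. The spread comes to a range of 4.1 kcal/mol between the lowest and the highest value of the barrier in electronic energy above the separated molecules at ωB97M-V/def2-TZVP//B3LYP-D3(BJ)/def2-SVP in the gas phase in the series. The calculation also holds a second set of barriers, with a 9.1 kcal/mol barrier in electronic energy above the separated molecules at B3LYP-D3(BJ)/def2-SVP in the gas phase for the nitro member and an 11.5 kcal/mol barrier in electronic energy above the separated molecules at B3LYP-D3(BJ)/def2-SVP in the gas phase for the methyl member. The other three in that set are a 9.7 kcal/mol barrier in electronic energy above the separated molecules at B3LYP-D3(BJ)/def2-SVP in the gas phase for the methoxy member, a 6.9 kcal/mol barrier in electronic energy above the separated molecules at B3LYP-D3(BJ)/def2-SVP in the gas phase for the methylthio member and a 10.6 kcal/mol barrier in electronic energy above the separated molecules at B3LYP-D3(BJ)/def2-SVP in the gas phase for the trifluoromethyl member. The spread of that set is a range of 4.6 kcal/mol between the lowest and the highest value of the barrier in electronic energy above the separated molecules at B3LYP-D3(BJ)/def2-SVP in the gas phase in the series.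

Next comes the reaction energy. In rising order of the reaction energy in electronic energy between the separate, relaxed molecules of the two sides at ωB97M-V/def2-TZVP//B3LYP-D3(BJ)/def2-SVP in the gas phase: the nitro member, -42.4 kcal/mol; the methylthio member, -41.1 kcal/mol, and the trifluoromethyl member, -41.1 kcal/mol, about the same; the methyl member, -40.0 kcal/mol; the methoxy member, -37.8 kcal/mol. Does the reaction energy go along with the barrier here? Among the five members, in four of the seven pairs that differ in both, the lower barrier in electronic energy above the separated molecules at ωB97M-V/def2-TZVP//B3LYP-D3(BJ)/def2-SVP in the gas phase goes with the lower reaction energy between the separate, relaxed molecules of the two sides, in the other three with the higher: the two do not go one way together; in one further pair the barrier differs though the reaction energy does not. The saddle point itself is the next place to look. By bond order is meant the Wiberg bond order in the IAO basis, at B3LYP-D3(BJ)/def2-SVP. The transition state is early in all five members. Distances give a view of one forming bond: in rising order of the length of C5-C3 at the transition state: the trifluoromethyl member, 1.98 Å; the methyl member, 2.02 Å, and the methylthio member, 2.02 Å, and the methoxy member, 2.03 Å, and the nitro member, 2.03 Å, about the same.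

Bond orders speak to both forming bonds. At the transition state of the nitro member, C5-C3 is further along than C8-C9. In numbers, C5-C3 has covered 47% of the way to its product bond order at the transition state of the nitro member, and C8-C9 has covered 16% of the way to its product bond order. For the methyl member the corresponding figures are these: C5-C3 has covered 48% of the way to its product bond order at the transition state of the methyl member, and C8-C9 has covered 17% of the way to its product bond order. The methoxy member comes next, where C5-C3 has covered 48% of the way to its product bond order at the transition state of the methoxy member, and C8-C9 has covered 15% of the way to its product bond order. With sulfur on C8, C5-C3 has covered 48% of the way to its product bond order at the transition state of the methylthio member, and C8-C9 has covered 14% of the way to its product bond order. At the transition state of the trifluoromethyl member, C5-C3 is further along than C8-C9, and on average the two forming bonds stand at 33% of their change in bond order at the transition state of the trifluoromethyl member.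

How evenly the two bonds change is the remaining quantity. The nitro member shows a synchronicity of 0.50 at the transition state of the nitro member, and the methyl member shows a synchronicity of 0.52 at the transition state of the methyl member. The other three values are a synchronicity of 0.47 at the transition state of the methoxy member, a synchronicity of 0.46 at the transition state of the methylthio member and a synchronicity of 0.48 at the transition state of the trifluoromethyl member.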